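What exactly changes in this selenium compound when it comes apart into two molecules?

Let us read the groups at the reacting atoms straight off the drawing, `C[C@@H:1]([CH3:3])[Se@@:8](c1ccc(C(F)(F)F)cc1)=[O:6]>>C[CH:1]=[CH2:3].FC(F)(F)c1ccc([Se:8][OH:6])cc1`.

As drawn, from left to right, this step is a selenoxide syn elimination.

The left side holds one molecule, the selenoxide. Its selenium atom, Se8, is drawn with a double bond to O6. A benzene ring also sits on Se8, with a trifluoromethyl group at the ring position opposite the selenium. The third group on Se8 is an isopropyl group, attached through C1. C3 is one of the two methyl carbons of that group, and H3 is one of the three hydrogens on C3. Reading along the chain, O6 lies on Se8, Se8 on C1, C1 on C3 and C3 carries H3, all of them within the one molecule.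

The right side holds two molecules. One is propene, with C1 and C3 as its two alkene carbons and the unlabelled methyl group on C1. The other is a selenium compound in which O6, still on Se8, carries H3.

Now for the bonds themselves. New on the right is H3-O6. Gone are H3-C3 and C1-Se8. C3-C1 rises to a double bond, and C3 ends with two hydrogens. The selenium-oxygen bond is drawn double on the left and single on the right. Se8 has three bonded neighbours on the left and two on the right.

The class is one in which one molecule becomes two; for both reaction energies the reactant side's energy is taken off the product side's: a difference between the separate, relaxed molecules of the two sides; a single level serves throughout, B3LYP-D3(BJ)/def2-SVP in the gas phase, for geometries and harmonic frequencies too. The correction of this step is -2.2 kcal/mol: its reaction energy is 3.8 kcal/mol in electronic energy and 1.6 kcal/mol with zero-point energy. Zero-point energy is what vibrations hold even at absolute zero; where one molecule splits, some of its vibrations turn into translation and rotation of the two parts, which takes from the product side's zero-point energy. Class aside, over 8,144 computed steps in which one molecule becomes two, none larger than 24 non-hydrogen atoms, around a median of -3.8 kcal/mol, four in five of the corrections lie from -5.0 kcal/mol to -2.4 kcal/mol; a step of an unknown class can go by this: take 3.8 kcal/mol off its electronic reaction energy, give or take 1.4 kcal/mol. In this one class 106 steps are counted: median correction -2.3 kcal/mol, four fifths of them between -2.7 kcal/mol and -1.9 kcal/mol; the step told here stands inside that range. With the class known, take 2.3 kcal/mol off a further step's electronic reaction energy to get the one with zero-point energy, with a margin of 0.4 kcal/mol (how far that range reaches from its median); the two margins come from how far the corrections scatter; the error of the level itself is in neither. For this step the count of molecules alone leads to 0.0 kcal/mol, the calculation to 1.6 kcal/mol: a gap of 1.6 kcal/mol, outside the count's margin of 1.4 kcal/mol. The class's rule on this step: 3.8 kcal/mol less 2.3 kcal/mol gives 1.5 kcal/mol, 0.1 kcal/mol from the computed 1.6 kcal/mol, inside the class's margin of 0.4 kcal/mol; on this step the class's rule is the closer of the two.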